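The reaction as drawn, `CC(=O)[N-:2]/[N+:9](C)=[N:1]/C.C1COC([C:6]#[CH:7])O1>>CC(=O)[N:2]1[N:9](C)[N:1](C)[C:6](C2OCCO2)=[CH:7]1`, carries an acetyl group on N2, which also bears the formal negative charge. The central nitrogen N9 bears a methyl group and the formal positive charge, and N1, joined to N9 by a double bond, bears a second methyl group. In the other partner the triple bond runs between C6 and C7: C6 carries a dioxolane ring, attached through the ring carbon that stands between the two oxygens, and C7 is a terminal carbon with one hydrogen. The step drawn here, read from left to right, is a 1,3-dipolar cycloaddition of an azimine to an alkyne. The two ends of the nitrogen chain, N1 and N2, meet the two alkyne carbons: N1-C6 forms, N2-C7 forms, and a five-membered ring closes from N2, N9, N1, C6 and C7. N1-N9 drops to a single bond, and C6-C7 stands as a double bond in the ring of the product.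

How high is the barrier to this ring closure, what energy separates the two ends of the path, and how far do these numbers differ from level to level? The saddle point and the minima on both sides were optimised at B3LYP-D3(BJ)/def2-SVP in the gas phase; every other level named below is a single point on those geometries. Energies are given in electronic energy at B3LYP-D3(BJ)/def2-SVP in the gas phase, unless something else is named, and a barrier is counted from the complex of the two partners. For this step the calculation gives a barrier in electronic energy above the complex of the two partners at B3LYP-D3(BJ)/def2-SVP in the gas phase that comes to 15.5 kcal/mol. For the whole step there is a reaction energy of -50.7 kcal/mol in electronic energy between the minima at the two ends of the path at B3LYP-D3(BJ)/def2-SVP in the gas phase.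

The first single point on these geometries gives a barrier in electronic energy above the complex of the two partners at PBE0-D3(BJ)/def2-SVP//B3LYP-D3(BJ)/def2-SVP in the gas phase that comes to 14.0 kcal/mol. The whole step then comes to a reaction energy of -59.6 kcal/mol in electronic energy between the minima at the two ends of the path at PBE0-D3(BJ)/def2-SVP//B3LYP-D3(BJ)/def2-SVP in the gas phase. Set against B3LYP-D3(BJ)/def2-SVP, PBE0-D3(BJ)/def2-SVP//B3LYP-D3(BJ)/def2-SVP lowers the barrier, counted from the complex of the two partners, by 1.5 kcal/mol, both in electronic energy in the gas phase. Next in line is ωB97X-D/def2-SVP, which keeps the basis set of the two levels before it. Here the step has a barrier in electronic energy above the complex of the two partners at ωB97X-D/def2-SVP//B3LYP-D3(BJ)/def2-SVP in the gas phase that comes to 18.3 kcal/mol. Its end points are separated by a reaction energy of -57.3 kcal/mol in electronic energy between the minima at the two ends of the path at ωB97X-D/def2-SVP//B3LYP-D3(BJ)/def2-SVP in the gas phase. Set against B3LYP-D3(BJ)/def2-SVP, ωB97X-D/def2-SVP//B3LYP-D3(BJ)/def2-SVP raises the barrier, counted from the complex of the two partners, by 2.8 kcal/mol, both in electronic energy in the gas phase. The last single point on these geometries gives a barrier in electronic energy above the complex of the two partners at ωB97X-D/def2-TZVP//B3LYP-D3(BJ)/def2-SVP in the gas phase that comes to 21.0 kcal/mol. For the whole step this single point gives a reaction energy of -50.2 kcal/mol in electronic energy between the minima at the two ends of the path at ωB97X-D/def2-TZVP//B3LYP-D3(BJ)/def2-SVP in the gas phase. Set against B3LYP-D3(BJ)/def2-SVP, ωB97X-D/def2-TZVP//B3LYP-D3(BJ)/def2-SVP raises the barrier, counted from the complex of the two partners, by 5.5 kcal/mol, both in electronic energy in the gas phase.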